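Which bonds have to change in `Br[C@H:9]1[CH2:7][C:5](c2ccccc2)=[N:8]1>>Br/[CH:9]=[N:8]\[C:5](c1ccccc1)=[CH2:7]`? Count them off the drawing rather than trust the arrow. C7-C9 breaks, and no bond forms between atoms that stood apart on the left. C7-C5 rises to a double bond. N8-C9 rises to a double bond. C5-N8 drops to a single bond. That makes four bonds to watch, one of them lost outright. The atoms C5 and N8 stay joined on both sides of the arrow, and so do C5 and C7, and N8 and C9: only C7 and C9 part company.

Check the atoms too. On the left, `Br[C@H:9]1[CH2:7][C:5](c2ccccc2)=[N:8]1` holds a ring of four atoms. That ring runs through C5, C7, C9 and N8, with the bromine on C9 and the phenyl group on C5. On the right, `[CH2:7]=[C:5](/[N:8]=[CH:9]\Br)c1ccccc1` has an open chain: C7 is a methylene end on C5, N8 links C5 to C9, and the bromine stays on C9. As drawn, from left to right, this step is a four-electron ring opening of a 1-azetine.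

A drawing says nothing of the energy or of the way from one side to the other. Any figure needs its terms stated. What follows is electronic energy at B3LYP-D3(BJ)/def2-SVP in the gas phase wherever nothing else is named, with each barrier counted from the minimum at the reactant end of the path. By bond order is meant the Wiberg bond order in the IAO basis, by charge the IAO charge.

Does the path stop anywhere between the ring and the open chain? The path has a single stage.

The bond to test is C7-C9. What length and bond order does it show on the climb? 4% into the stretch of the path in which the bonds change, the electronic energy at B3LYP-D3(BJ)/def2-SVP in the gas phase stands at 18.1 kcal/mol above the minimum at the reactant end of the path; C7-C9 is 1.76 Å long (bond order 0.93).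

A sceptic wants the top next. How high does the climb go? The calculation finds a 41.3 kcal/mol barrier in electronic energy above the minimum at the reactant end of the path at B3LYP-D3(BJ)/def2-SVP in the gas phase, and right beside it stands a 45.4 kcal/mol barrier in electronic energy above the minimum at the reactant end of the path at ωB97M-V/def2-TZVP//B3LYP-D3(BJ)/def2-SVP in the gas phase.

Where on the path is that top? The transition state comes at 48% of the stretch of the path in which the bonds change. Does the transition state stand nearer the ring or nearer the chain? Judged by how far the bond changes have come, the transition state is central. And what is left of C7-C9 at that point? 48% into the stretch of the path in which the bonds change, the electronic energy at B3LYP-D3(BJ)/def2-SVP in the gas phase stands at 41.3 kcal/mol above the minimum at the reactant end of the path; C7-C9 is 2.15 Å long (bond order 0.55).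

What remains of C7-C9 towards the close of the stretch? 96% into that stretch the energy stands at 19.8 kcal/mol; C7-C9 is 2.51 Å long (bond order 0.11).

The point at 96% of that stretch is not the path's end: its energy stands 25.2 kcal/mol above the minimum at the product end of the path. The calculation gives the step a reaction energy in electronic energy between the minima at the two ends of the path at B3LYP-D3(BJ)/def2-SVP in the gas phase that comes to -5.4 kcal/mol.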